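What do people mean by "the barrier" of this step, and how high is it?

Start with the drawing: `C[C:1](=[CH2:8])[C:3](Cl)=[CH2:6].FC(F)[CH:9]=[O:2]>>C[C:1]1=[C:3](Cl)[CH2:6][C@@H:9](C(F)F)[O:2][CH2:8]1`. The methylene end C8 sits on C1, which carries a methyl group. The methylene end C6 sits on C3, which carries the chlorine. In the aldehyde, C9 carries the difluoromethyl group and is double-bonded to O2. Two bonds form, C6-C9 and C8-O2. C3-C1 rises to a double bond. C6-C3 drops to a single bond, C1-C8 drops to a single bond, and C9-O2 drops to a single bond.

As drawn, from left to right, this step is a hetero-Diels-Alder reaction of a diene with a heterodienophile.

The forecaster reasoned that the aldehyde would be a poor partner because its carbonyl pi bond would be strong and localized. The forecaster argued that the difluoromethyl group should make C9 more electrophilic. It judged that the diene would be roughly neutral electronically, so the pairing should be a modestly favorable match. The forecaster reasoned that trading two pi bonds for two sigma bonds should be clearly downhill, but that it should be less so than in an all-carbon case. It expected the new ring and its tetrasubstituted alkene to be stable.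

A barrier needs a convention before it means anything. The setting, unless another is named: electronic energy, ωB97M-V/def2-TZVP//B3LYP-D3(BJ)/def2-SVP, the gas phase, with a barrier measured from the separated molecules.

The calculation finds a barrier of 18.7 kcal/mol at ωB97M-V/def2-TZVP//B3LYP-D3(BJ)/def2-SVP in the gas phase, in electronic energy, above the separated molecules. The blind forecast of 24.0 kcal/mol for the barrier in electronic energy above the separated molecules at ωB97M-V/def2-TZVP//B3LYP-D3(BJ)/def2-SVP in the gas phase turned out 5.3 kcal/mol too high.

Now take the kinds of energy one at a time. Zero-point energy is the energy of vibration that every molecule keeps even in its lowest state. With that term included, the count comes to a barrier of 20.4 kcal/mol at ωB97M-V/def2-TZVP//B3LYP-D3(BJ)/def2-SVP in the gas phase, in electronic energy with zero-point energy, above the separated molecules. Enthalpy comes next, with a barrier of 19.6 kcal/mol at ωB97M-V/def2-TZVP//B3LYP-D3(BJ)/def2-SVP in the gas phase, in enthalpy, above the separated molecules. Free energy brings a barrier of 33.8 kcal/mol at ωB97M-V/def2-TZVP//B3LYP-D3(BJ)/def2-SVP in the gas phase, in free energy (harmonic, 1 atm), above the separated molecules. Treating the low modes after Grimme gives a barrier of 34.1 kcal/mol at ωB97M-V/def2-TZVP//B3LYP-D3(BJ)/def2-SVP in the gas phase, in free energy (low modes after Grimme, 1 atm), above the separated molecules. A change of standard state gives a barrier of 31.9 kcal/mol at ωB97M-V/def2-TZVP//B3LYP-D3(BJ)/def2-SVP in the gas phase, in free energy (harmonic, 1 M), above the separated molecules. Combining that standard state with the low-mode treatment brings a barrier of 32.3 kcal/mol at ωB97M-V/def2-TZVP//B3LYP-D3(BJ)/def2-SVP in the gas phase, in free energy (low modes after Grimme, 1 M), above the separated molecules.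

Up to here every count began at the separated molecules. The partners can also form a complex at the reactant end of the path, and from that minimum the count is a barrier of 21.2 kcal/mol at ωB97M-V/def2-TZVP//B3LYP-D3(BJ)/def2-SVP in the gas phase, in electronic energy, above the complex of the two partners. The same starting point in free energy gives a barrier of 25.8 kcal/mol at ωB97M-V/def2-TZVP//B3LYP-D3(BJ)/def2-SVP in the gas phase, in free energy (harmonic, 1 M), above the complex of the two partners. Counted from the complex of the two partners the barrier in electronic energy at B3LYP-D3(BJ)/def2-SVP in the gas phase is 5.0 kcal/mol higher than counted from the separated molecules. One caution: in a basis of this size each partner borrows the other's basis functions once the two are close, which lowers the complex and the transition state by a few kcal/mol against the separated molecules (basis-set superposition).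

As for the energy of the whole step, the blind forecast of -19.0 kcal/mol for the reaction energy in electronic energy between the separate, relaxed molecules of the two sides at ωB97M-V/def2-TZVP//B3LYP-D3(BJ)/def2-SVP in the gas phase turned out 17.1 kcal/mol too high. The step has a reaction energy of -36.1 kcal/mol at ωB97M-V/def2-TZVP//B3LYP-D3(BJ)/def2-SVP in the gas phase, in electronic energy, between the separate, relaxed molecules of the two sides. The path has a reaction energy of -32.2 kcal/mol at ωB97M-V/def2-TZVP//B3LYP-D3(BJ)/def2-SVP in the gas phase, in electronic energy, between the minima at the two ends of the path. The calculation also records a reaction energy of -30.9 kcal/mol at B3LYP-D3(BJ)/def2-SVP in the gas phase, in electronic energy, between the minima at the two ends of the path.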